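What does a second kind of calculation make of the barrier of this step, and what do I allow for on a next step of its class? Start with the reaction as drawn: `C=[C:1](C/[C:4](O)=[CH:5]/N)[OH:3]>>C=[C:1]1C[C@@:4]1(O)[C@H:5](N)[OH:3]`. What changes in this step is this: a carbon-carbon bond forms, a carbon-oxygen bond forms, a carbon-oxygen bond breaks and a carbon-carbon double bond becomes a single bond; the class of this step holds steps that start from one molecule, taken from a public data set and computed anew, that share one pattern of such changes with it. The sorting looks at the changing bonds and at which of them share an atom, at nothing beyond in the molecule; the members hold up to 10 non-hydrogen atoms.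

Now look at the groups on the reacting atoms. The reactant is an open chain of five carbons with two carbon-carbon double bonds, and one methylene group links C1 to C4. C1 bears the hydroxyl group of O3 and a terminal methylene group, joined to C1 by a double bond. C4 bears a second hydroxyl group and is double-bonded to C5, and C5 carries an amino group and one hydrogen. In this step C4-C1 forms across the linking methylene group. C1-O3 breaks, C5-O3 forms, and C4-C5 drops to a single bond. At the saddle point the reacting atoms C1, C4, C5 and O3 form a ring of four atoms. New in the product is a ring of three carbons: C1, C4 and the methylene carbon. C1 now bears the double-bonded methylene group, C4 bears its hydroxyl group and C5, and C5 bears the amino group, one hydrogen and the hydroxyl group of O3.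

Counted from the minimum at the reactant end of the path: electronic energies, gas phase, geometries from B3LYP-D3(BJ)/def2-SVP throughout. Between B3LYP/def2-SVP and B3LYP-D3(BJ)/def2-SVP this step's barrier moves by -0.4 kcal/mol: from 89.3 kcal/mol to 88.9 kcal/mol. Among the 125 steps of its class computed alike the median move is -0.6 kcal/mol; between -1.5 kcal/mol and +0.1 kcal/mol lie eight of ten: this step lies inside that span. Here the allowance outweighs the class's median move, -0.6 kcal/mol; what carries over to a next step computed alike is the barrier at B3LYP/def2-SVP plus the class's median, with an allowance of 0.9 kcal/mol, as an estimate of the barrier at B3LYP-D3(BJ)/def2-SVP: eight of ten or more of the counted steps lay inside. This step's own barriers, 89.3 kcal/mol at B3LYP/def2-SVP and 88.9 kcal/mol at B3LYP-D3(BJ)/def2-SVP, differ by 0.4 kcal/mol; adding the median gives 88.7 kcal/mol and leaves 0.2 kcal/mol: within the allowance. This step is itself among the 125 steps counted.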